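What can anyone know from a drawing? The forecaster saw the structures, the bonds that change, and the level and medium of the calculation, and it saw no number. The step as drawn is `C1CCC[C:3](=[O+:5][O-:1])CC1.C[OH:6]>>C[O:6][C:3]1([O:5][OH:1])CCCCCC1`. As drawn, from left to right, this step is a gas-phase addition of the O-H bond of a single water or alcohol molecule across a carbonyl oxide. Partner A is `[O-:1][O+:5]=[C:3]1CCCCCC1`, which bears O1, C3 and O5, and partner B is `C[OH:6]`, which bears O6 and H6.

Partner A is built on a seven-membered carbon ring. One ring carbon, C3, is doubly bonded to O5, which bears a positive formal charge and is joined to O1, which bears a negative one. In partner B, O6 carries a methyl group and H6. In the product, C3 carries O6 and O5, and O5 is joined to O1, which now holds the former H6. C3-O6 and O1-H6 form, O6-H6 breaks, and C3-O5 drops to a single bond. Three things lie beyond the drawing: the height of the barrier, the lengths of the changing bonds at the transition state, and the position of that point along the path.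

The forecaster reasoned that C3 would be a good acceptor and that O1 would be an eager base. It reasoned that each of the two events would help the other. It expected the two alkyl arms on C3 to make this carbon less reactive than in the smallest analogues. The barrier from the complex was thought to be mostly the cost of bringing O6 onto C3 while C3-O5 began to lengthen. The forecaster pictured H6 still bound to O6 with that bond only slightly stretched. It expected the new O1-H6 contact to remain long. The forecaster concluded that the transition state would be early because the overall reaction should be strongly exothermic. From this the forecaster inferred a value for the barrier and a length for each of the two bonds to H6.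

Before any height can be named, the terms need fixing: unless something else is named, an energy here is a free energy (harmonic, 1 M) at ωB97M-V/def2-TZVP on geometries from B3LYP-D3(BJ)/def2-SVP in the gas phase, and a barrier is counted from the complex of the two partners. How high is the climb, and does the figure stay put from one method to the next? With the saddle point and the minima on both sides kept as optimised at B3LYP-D3(BJ)/def2-SVP, the barrier in free energy (harmonic, 1 M) above the complex of the two partners in the gas phase comes to 10.9 kcal/mol at B3LYP-D3(BJ)/def2-SVP, 12.9 kcal/mol at B3LYP/6-31G(d), 11.1 kcal/mol at M06-2X/def2-TZVP, 14.1 kcal/mol at ωB97X-D/6-311+G(d,p) and 10.8 kcal/mol at ωB97M-V/def2-TZVP. The blind forecast of 9.0 kcal/mol for the barrier in free energy (harmonic, 1 M) above the complex of the two partners at ωB97M-V/def2-TZVP//B3LYP-D3(BJ)/def2-SVP in the gas phase lies 1.8 kcal/mol under the calculated value and counts as a hit. What separates the two ends of the path? The calculation places between them a -22.3 kcal/mol reaction energy in free energy (harmonic, 1 M) between the minima at the two ends of the path at ωB97M-V/def2-TZVP//B3LYP-D3(BJ)/def2-SVP in the gas phase.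

Now the geometry. Where does H6 stand relative to the oxygen that receives it? The calculation sets O1-H6 measuring 0.98 Å at the product end of the path beside O1-H6 measuring 1.38 Å at the transition state. The forecast of 1.38 Å for O1-H6 is exactly the calculated value and counts as a hit. And the bond that H6 must leave? Here the path opens with O6-H6 measuring 0.99 Å at the reactant end of the path, and the optimised structure has O6-H6 measuring 1.11 Å at the transition state. The forecast of 1.07 Å for O6-H6 is 0.04 Å shorter than the calculated value and counts as a hit. One bond remains to be measured, the one between the two heavy atoms that meet. The computed structures give C3-O6 measuring 1.43 Å at the product end of the path and C3-O6 measuring 2.04 Å at the transition state.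

What does it cost to bring each molecule into this shape? The electronic distortion energy of partner B at B3LYP-D3(BJ)/def2-SVP in the gas phase, 9.2 kcal/mol, is smaller than that of partner A, 18.5 kcal/mol. The two distorted partners then meet with an electronic interaction energy of -34.1 kcal/mol between the two distorted partners at the transition state at B3LYP-D3(BJ)/def2-SVP in the gas phase. Which pair of frontier orbitals lies closer? The gap from the HOMO of partner A to the LUMO of partner B at B3LYP-D3(BJ)/def2-SVP, 7.3 eV, is larger than the gap from the HOMO of partner B to the LUMO of partner A at B3LYP-D3(BJ)/def2-SVP, 5.8 eV.

The last question is the position of this point on the path, and bond orders can speak to that. First the terms: by bond order is meant the Wiberg bond order in the IAO basis, by charge the IAO charge, at B3LYP-D3(BJ)/def2-SVP. The optimised structure carries a bond order of 0.33 for C3-O6 at the transition state, a bond order of 0.33 for O1-H6 and a bond order of 0.56 for O6-H6. Measured against the whole change, C3-O6 stands at 34% of its change in bond order. O1-H6 stands at 28% of its change in bond order, and O6-H6 stands at 27% of its change in bond order. Along the path the bonds change in one stage. The three forming and breaking bonds have made 30% of their change in bond order on average at the transition state. The blind forecast that the transition state would be early holds: the transition state is early.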